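Let us put the step on the board: `[H]/N=c1/n(-c2c(cc(cc2Cl)C(F)(F)F)Cl)nc(s1)-c1c[c:2]([Cl:7])ccn1.c1c[c:6](ccc1F)[O-:5]>>n1c(s/c(=N\[H])n1-c1c(Cl)cc(C(F)(F)F)cc1Cl)-c1c[c:2]([O:5][c:6]2ccc(cc2)F)ccn1.[Cl-:7]`. The forecaster thought that the pyridine nitrogen para to C2 could hold much of the incoming negative charge. It reasoned that the imine-bearing ring next to that nitrogen should add electron withdrawal and delocalisation, but it was mistaken about the delocalisation, since that ring sits meta to C2 and cannot take up the charge by resonance. The forecaster argued that the remote aryl group with its trifluoromethyl group should leave the system poorer in electrons overall. It judged C2 to be a reasonably activated centre.

For the lengths, the forecaster reasoned that chloride should be a better leaving group than a phenoxide in the gas phase. It expected the highest point to come once the oxygen had arrived, with C2-Cl7 stretched only moderately beyond its normal length. The forecaster pictured C2-O5 as clearly longer than in the product, since a delocalised and fluorine-bearing phenoxide should be a soft and modest nucleophile.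

For the barrier, the forecaster expected the two partners to be strongly bound in the gas phase, probably helped by contacts to the ring hydrogens or the imine hydrogen. It reasoned that reaching the saddle point would cost some of that binding. It also expected a price for localising charge from the stabilised phenoxide onto the pyridine ring. Against this, the forecaster argued that the ring should accept charge well and that the entropy cost should be small. It weighed these terms to reach its figure.

Now we go back to the drawing. The step is an attack of an anionic nucleophile at a halogen-bearing aromatic carbon. The substrate carries chlorine on C2 of its pyridine ring, and the 4-fluorophenoxide carries its negative charge on O5. As drawn, C2-O5 forms and C2-Cl7 breaks.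

We ask how high the climb is. Energies and geometries were taken from a neural network potential named OrbMol v2. Energies are gas-phase free energy (Grimme's treatment of low modes, at 298 K and 1 atm), measured from the two partners' complex. The computation shows an 11.2 kcal/mol barrier, and the blind forecast of 17.0 kcal/mol for the barrier lies 5.8 kcal/mol over the calculated value. Beside that barrier we write a -19.4 kcal/mol reaction energy, from one end of the path to the other, with the products still together as one complex. Just one starting arrangement and conformer of the partners was followed.

Let us look at the geometry. Wiberg bond orders and charges come from GFN2-xTB. For the new bond to oxygen, the computed structure has C2-O5 measuring 1.86 Å at the transition state, and the forecast of 1.87 Å for C2-O5 is 0.01 Å longer than the calculated value. In the product column we write C2-O5 measuring 1.36 Å at the product end of the path. We add two bond orders to the board, a C2-O5 bond order of 0.42 at the transition state and a C6-O5 bond order of 1.22. For the carbon-chlorine bond we have a C2-Cl7 bond order of 0.91. Its geometry remains on the board, with a C2-Cl7 length of 1.73 Å at the path's start and C2-Cl7 measuring 1.78 Å at the saddle. The guess of 2.00 Å for C2-Cl7 is 0.22 Å longer than the calculated value. The potential was built to copy ωB97M-V in def2-TZVPD. A correction fitted to DFT on like steps lowered the energy of the saddle point by three tenths of a kcal/mol.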